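Which groups sit on or next to the reacting atoms? The step is drawn as `Fc1ccccc1[C:5]#[CH:6].C[BH:1]C>>C[B:1](C)/[CH:6]=[CH:5]/c1ccccc1F`. The step drawn here, read from left to right, is a hydroboration of an alkyne by a free monomeric borane, boron and hydrogen adding to one side over four centres.

What stands on the left? Two molecules. One is a terminal alkyne, whose end carbon C6 bears a single hydrogen and whose inner carbon C5 bears a benzene ring. That ring carries a fluorine on the ring carbon next to the one joined to C5. The other molecule is dimethylborane, in which B1 bears two methyl groups and H1.

What stands on the right? One molecule, an alkene with the dimethylboryl group at its end. C6 bears B1 and a hydrogen, while C5 bears the former H1 and the fluorine-carrying ring. B1 and the ring are drawn trans across C6-C5, and B1 and H1 are drawn cis.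

Which bonds are new, and which are gone? Two bonds form, C6-B1 and C5-H1. B1-H1 breaks, as H1 passes from B1 to C5. C6-C5 is drawn as a triple bond on the left and as a double bond on the right.

Reaction energies are differences between the separate, relaxed molecules of the two sides; one set of geometries, optimised at B3LYP-D3(BJ)/def2-SVP, serves both levels; the comparison is of electronic energies in the gas phase.

This step's reaction energy is -56.5 kcal/mol at B3LYP-D3(BJ)/def2-SVP and -52.2 kcal/mol at ωB97M-V/def2-TZVP: a shift of +4.3 kcal/mol.

For this class (104 counted steps), the same change of level shifts the reaction energy by +3.6 kcal/mol in the median, by +2.8 kcal/mol to +4.4 kcal/mol in eight of ten; this step is among those counted and lies inside that span.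

For a further step of this class, the class's rule gives its reaction energy at ωB97M-V/def2-TZVP as the one at B3LYP-D3(BJ)/def2-SVP plus 3.6 kcal/mol; the margin is 0.8 kcal/mol, as far as that span reaches from the median; the margin tells how well the one level can stand in for the other in this class, not how accurate either is.

Applied to this step, the rule turns -56.5 kcal/mol into -52.9 kcal/mol (plus 3.6 kcal/mol); the calculation at ωB97M-V/def2-TZVP has -52.2 kcal/mol, 0.7 kcal/mol away, inside the margin.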